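What happens to the bonds of this molecule along its path, and how high is the climb?

Let us start with the groups around the atoms that react, as drawn: `CS[C:2](=[S:3])[O:6][C:5]1([CH:1](F)F)CCCC1>>CS[C:2]([SH:3])=[O:6].F[C:1](F)=[C:5]1CCCC1`. C5 is a carbon of a five-membered ring, and it carries O6 and C1. C1 bears two fluorine atoms and H1. O6 is joined to C2, and C2 holds S3 by a double bond and also carries a sulfur with a methyl group. Reading across the arrow, H1-S3 forms, H1-C1 breaks and C5-O6 breaks. C1-C5 rises to a double bond, O6-C2 rises to a double bond, and C2-S3 drops to a single bond. At the transition state, S3, H1, C1, C5, O6 and C2 form a ring of six atoms.

The step drawn here, read from left to right, is a Chugaev elimination.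

What would one expect from the structures alone? The forecaster reasoned that the two fluorine atoms on C1 would oppose positive charge at C5. It expected a barrier somewhat above that of a plain alkyl analogue for that reason. The forecaster expected C5-O6 to change before H1-S3 because the tertiary C5 should let that bond lengthen readily. The forecaster judged that both processes would be partway along at the transition state, which should therefore be central. The forecaster pictured one stage with no hidden intermediate.

Now to the calculation, and two conventions come along with it. Unless something else is named, barriers are counted from the minimum at the reactant end of the path and given in electronic energy, in the gas phase, at B3LYP-D3(BJ)/def2-SVP. Also, the bond orders are of Wiberg's kind, in the IAO basis.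

Keep your eye on C5-O6 and H1-S3: at 4% of the stretch of the path in which the bonds change, the electronic energy at B3LYP-D3(BJ)/def2-SVP in the gas phase is 18.6 kcal/mol above the minimum at the reactant end of the path, with H1-S3 at 2.15 Å (bond order 0.06), H1-C1 at 1.09 Å (0.87), C5-O6 at 1.58 Å (0.79).

Where does the transition state lie? 68% of the stretch of the path in which the bonds change lies before the transition state. Concerning its character, the blind forecast that the transition state would be central holds: the three forming and breaking bonds have made 47% of their change in bond order at the transition state, on average: by that measure (under 40% early, over 60% late) it is central; where it lies on the way, in per cent of the stretch, is another measure.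

How high is the top of the climb? One calculation on these geometries gives a barrier of 47.2 kcal/mol at ωB97M-V/def2-TZVP//B3LYP-D3(BJ)/def2-SVP in the gas phase, in electronic energy, above the minimum at the reactant end of the path. The geometry's own level gives a barrier of 39.2 kcal/mol at B3LYP-D3(BJ)/def2-SVP in the gas phase, in electronic energy, above the minimum at the reactant end of the path. The blind forecast of 38.0 kcal/mol for the barrier in electronic energy above the minimum at the reactant end of the path at B3LYP-D3(BJ)/def2-SVP in the gas phase lies 1.2 kcal/mol under the calculated value and counts as a hit.

Do C5-O6 and H1-S3 change together or one after the other? The blind forecast that C5-O6 would change before H1-S3 along the path holds: along the path C5-O6 changes before H1-S3. For the oxygen, C5-O6 reaches half of its change at 38% of the stretch of the path in which the bonds change. For the sulfur, H1-S3 reaches half of its change at 81% of that stretch. Turning to the carbon that gives up its hydrogen, along the path H1-C1 lags behind C5-O6. For H1 itself, along the path H1-C1 and H1-S3 change together. As for the form of the whole path, the blind forecast that the path would run in one stage does not hold: the path runs in two stages through a single transition state, with no minimum between them.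

Now look at H1-S3 and C5-O6 once more: at 98% of the stretch of the path in which the bonds change, the electronic energy at B3LYP-D3(BJ)/def2-SVP in the gas phase is 24.0 kcal/mol above the minimum at the reactant end of the path, with H1-S3 at 1.36 Å (bond order 0.89), H1-C1 at 1.90 Å (0.07), C5-O6 at 2.52 Å (0.02).

At 98% of that stretch the path is not yet at its end: the energy there lies 15.9 kcal/mol above the minimum at the product end of the path. The step as a whole has an 8.1 kcal/mol reaction energy at B3LYP-D3(BJ)/def2-SVP in the gas phase, in electronic energy, between the minima at the two ends of the path.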